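Problem: for the step `CC(C)C(C)[CH2:3][C:5](=O)[OH:1]>>CC(C)C(C)[CH3:3].O=[C:5]=[O:1]`, how high is the barrier above the reactant, and how long are C3-H1, O1-H1 and C3-C5 at the transition state? The answer is wanted in the following convention. The energies are electronic energies at B3LYP-D3/TZVP in the gas phase, each side as the set optimised it, each molecule on its own: the energies and the saddle point come from the RGD1 data set, which assigned the saddle point to this reaction with a trained classifier and reports no path followed from it at a DFT level. Ours are the bond orders (Wiberg, IAO basis) and the IAO charges, at B3LYP-D3(BJ)/def2-SVP on the set's geometries.

Solution. What has to be known before any number is asked for? The drawn structures come first. In the reactant, the carboxyl carbon C5 is bonded to the methylene carbon C3 and to the hydroxyl oxygen O1, and O1 bears H1. In the products, the former H1 sits on C3 of a branched alkane, and C5 and O1 belong to carbon dioxide. So C3-H1 forms, while O1-H1 breaks and C3-C5 breaks. The reacting atoms C3, C5, O1 and H1 form a ring of four atoms at the transition state.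

Where does H1 stand between its two partners, and how wide is the gap between the two carbons? The optimised saddle point has C3-H1 at 1.36 Å and O1-H1 at 1.32 Å and C3-C5 at 1.91 Å at the transition state.

How far has each bond changed in that one picture? In terms of bond order, C3-H1 has made 36% of its change in bond order, and O1-H1 has made 65% of its change in bond order. For the carbon-carbon bond, C3-C5 has made 51% of its change in bond order. Which of the two bonds to H1 has come further? O1-H1 is further along than C3-H1 at the transition state. What kind of transition state is this on the whole? On that count the three forming and breaking bonds have made 51% of their change in bond order on average at the transition state, and this is a central transition state.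

How high is the climb? The calculation finds a barrier above the reactant that comes to 74.4 kcal/mol. What does the step give back? Computed for the two sides is a reaction energy that comes to -7.4 kcal/mol. And the back reaction? It faces an 81.7 kcal/mol reverse barrier above the separate products.

In short: a barrier of 74.4 kcal/mol above the reactant at B3LYP-D3/TZVP; C3-H1 at 1.36 Å and O1-H1 at 1.32 Å and C3-C5 at 1.91 Å at the transition state.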